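Two bonds have to break in `C[C@H:6]1[C:2](c2cccc([N+](=O)[O-])c2)=[CH:1][CH2:7][S:9]1(=O)=O>>C/[CH:6]=[C:2](/c1cccc([N+](=O)[O-])c1)[CH:1]=[CH2:7].O=[S:9]=O`: C6-S9 and C7-S9. No bond forms between atoms that stood apart in the ring. Both breaking bonds end at S9, so the sulfur atom leaves with its two oxygens as sulfur dioxide, `O=S=O`.

What does the starting structure hold? The reactant `C[C@H:6]1[C:2](c2cccc([N+](=O)[O-])c2)=[CH:1][CH2:7][S:9]1(=O)=O` is a five-membered ring with one sulfur atom in it. S9 carries two oxygens and is bonded to C6 and C7. C2 bears a meta-nitrophenyl group and is joined to C1 by the one carbon-carbon double bond of the ring.

Are the two breaking bonds alike as drawn? They are not. C6 carries a methyl group and one hydrogen, and it is a stereocentre joined to C2. C7 carries two hydrogens and is joined to C1.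

What becomes of the four carbons? Once the sulfur has left, they remain as an open chain running C6, C2, C1, C7. C6-C2 rises to a double bond. C1-C7 rises to a double bond. C2-C1 drops to a single bond.

Which structure comes out? The carbon product is the diene `[CH2:7]=[CH:1]/[C:2](=[CH:6]\C)c1cccc([N+](=O)[O-])c1`, and its methyl group on C6 is drawn trans to the nitrophenyl group on C2. C7 is now a methylene end. No hydrogen changes place, and the nitrophenyl group stands as drawn on both sides.

How high is the saddle point between the ring and this pair of products?

Energies are electronic, at B3LYP-D3(BJ)/def2-SVP; the barrier is counted from the minimum at the reactant end of the path; each number in a solvent rests on single points at the gas-phase geometries and is set against the gas phase; 0.5 kcal/mol or less counts as about the same. The calculation finds a barrier of 23.2 kcal/mol in the gas phase.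

In acetonitrile the conductor-like model raises the barrier by 2.1 kcal/mol and SMD raises it by 2.1 kcal/mol. In toluene the conductor-like model raises the barrier by 1.2 kcal/mol and SMD raises it by 1.0 kcal/mol. Of the two solvents in the conductor-like model, acetonitrile gives the higher barrier, by 0.9 kcal/mol.

Charges are IAO charges. The labelled atoms as drawn are the four ring carbons C6, C2, C1 and C7 and the sulfur S9, and the bonds that change at them are C6-S9 and C7-S9, which break, C6-C2 and C1-C7, which rise to double bonds, and C2-C1, which drops to a single bond. The labelled atoms bear 0.61 e less charge, whatever its sign, at the transition state than at the reactant end of the path. Of every 100 steps computed alike whose labelled atoms bear over 0.10 e less charge, signs aside, at the transition state, acetonitrile in the conductor-like model lowers the barrier in 31, leaves it about the same in 36 and raises it in 33: this step is one of the 33 with the higher barrier; in SMD acetonitrile raises this step's barrier. B3LYP-D3(BJ)/def2-SVP puts this step's gas-phase barrier too low: on the same geometries ωB97M-V/def2-TZVP gives 36.9 kcal/mol.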